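Let us start with the bonds. In `C=[C:3]([O:1]C)[C:2](C)=[CH2:5]` the methoxy oxygen O1 is bonded to C3, and in `C=[C:3]=[C:2](C)[CH2:5][O:1]C` it is bonded to C5. So C3-O1 breaks and C5-O1 forms. What happens to the carbon chain between these two positions? C2-C5 drops to a single bond, and C3-C2 rises to a double bond. C3 already carries a double bond to the unlabelled methylene carbon, and it keeps that bond, so the product has two double bonds meeting at C3. The methyl group on C2 and the methyl group on O1 stay where they are.

Which atoms take part at the saddle point? O1, C3, C2 and C5, and there they form a ring of four atoms. You can read the step as the methoxy group moving from one end of a chain of three carbons to the other end.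

Now to the energies, and you need the convention for them: what follows is electronic energy at B3LYP-D3(BJ)/def2-SVP in the gas phase wherever nothing else is named, with each barrier counted from the minimum at the reactant end of the path. The saddle point and the minima on both sides were optimised at that level. The two other levels are single points on those geometries.

Here are the questions to hold in mind. How far does the barrier differ when you leave the level of the geometries for each of the other two? In which direction does each shift point? How high is the barrier itself at each of the three?

Take the shifts one level at a time. For the one, going from B3LYP-D3(BJ)/def2-SVP to M06-2X/def2-TZVP//B3LYP-D3(BJ)/def2-SVP, in electronic energy in the gas phase, raises the barrier, counted from the minimum at the reactant end of the path, by 4.0 kcal/mol. For the other, going from B3LYP-D3(BJ)/def2-SVP to ωB97M-V/def2-TZVP//B3LYP-D3(BJ)/def2-SVP, in electronic energy in the gas phase, raises the barrier, counted from the minimum at the reactant end of the path, by 1.2 kcal/mol.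

And the barriers themselves, in the same order of levels? In the calculation, on the geometries optimised at B3LYP-D3(BJ)/def2-SVP, the saddle point's and those of the minima on both sides, the barrier in electronic energy above the minimum at the reactant end of the path in the gas phase comes to 80.5 kcal/mol at B3LYP-D3(BJ)/def2-SVP, 84.5 kcal/mol at M06-2X/def2-TZVP and 81.7 kcal/mol at ωB97M-V/def2-TZVP.

What about the reaction energy, counted between the two minima? At the level of the geometries the calculation finds a reaction energy of 21.1 kcal/mol in electronic energy between the minima at the two ends of the path at B3LYP-D3(BJ)/def2-SVP in the gas phase. The next single point yields a reaction energy of 19.9 kcal/mol in electronic energy between the minima at the two ends of the path at M06-2X/def2-TZVP//B3LYP-D3(BJ)/def2-SVP in the gas phase. The third level comes to a reaction energy of 20.0 kcal/mol in electronic energy between the minima at the two ends of the path at ωB97M-V/def2-TZVP//B3LYP-D3(BJ)/def2-SVP in the gas phase.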